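Notes to self on the boat path of `[CH2:8]=[CH:4][CH2:6][O:3][C:1](=[CH2:2])Cl` going to `[CH2:6]=[CH:4][CH2:8][CH2:2][C:1](=[O:3])Cl`. On seeing the structures, the forecaster thought of a cyclic shift of electrons over six atoms. Reading the drawing: O3 links the chlorine-bearing C1 to the methylene C6. C2-C8 forms and O3-C6 breaks. C1-O3 rises to a double bond and C6-C4 rises to a double bond. C2-C1 drops to a single bond and C4-C8 drops to a single bond. The reacting atoms make a ring of six, taken here in its boat shape.

The forecaster reasoned that the boat should cost extra energy against a chair arrangement. It reasoned that the chlorine on C1 and the gain of a carbonyl group would take something off the barrier again. The boat penalty was still expected to decide the final guess for the barrier. For the geometry, the forecaster expected the forming carbon-carbon contact to be the longer of the two partial bonds. It thought that the carbon-oxygen bond would be the one further toward cleavage, and mistakenly took this as a reason why its partial bond should be the shorter one, though a bond lengthens as it breaks. The forecaster pictured each of the two bonds roughly midway in its change, so it guessed a central transition state.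

Now the calculation, geometry before energy. The saddle point it finds has lengths of 2.55 Å for C2-C8 and 1.94 Å for O3-C6 at the transition state. For reference, the path starts with an O3-C6 distance of 1.42 Å at the reactant end of the path and finishes with a C2-C8 distance of 1.54 Å at the product end of the path. The saddle point carries a single imaginary frequency of 374i cm-1, and within that mode O3-C6 makes up 57% of the stretching of the two forming and breaking bonds in the imaginary mode.

One convention for what comes next: by bond order is meant the Wiberg bond order in the IAO basis, by charge the IAO charge, at B3LYP-D3(BJ)/def2-SVP. The calculation gives O3-C6 with a bond order of 0.42 at the transition state and C2-C8 with a bond order of 0.23. Put as progress, O3-C6 has made 55% of its change in bond order, whereas C2-C8 has made 24% of its change in bond order. As a single figure for my notes, on average the two forming and breaking bonds stand at 39% of their change in bond order. On sequence, along the path O3-C6 changes before C2-C8, and the path has a single stage. The four bonds of the frame are also worth writing down. The calculation gives C1-O3 with a bond order of 1.44 at the transition state and C6-C4 with a bond order of 1.36, beside C2-C1 with a bond order of 1.55 and C4-C8 with a bond order of 1.61. Charges on the two atoms of the breaking bond: the calculation gives O3 with a charge of -0.32 e at the reactant end of the path and C6 with a charge of -0.04 e. At the saddle point it gives O3 with a charge of -0.38 e at the transition state and C6 with a charge of -0.11 e.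

Energies now, with the convention stated once: the level is ωB97M-V/def2-SVP//B3LYP-D3(BJ)/def2-SVP in the gas phase and the energies are given in free energy (harmonic, 1 atm), unless something else is named; a barrier is counted from the reactant at its lowest located minimum. The calculation gives a 28.8 kcal/mol barrier in free energy (harmonic, 1 atm) above the reactant at its lowest located minimum at ωB97M-V/def2-SVP//B3LYP-D3(BJ)/def2-SVP in the gas phase. For the whole step it gives a reaction energy of -30.3 kcal/mol in free energy (harmonic, 1 atm) between the separate, relaxed molecules of the two sides at ωB97M-V/def2-SVP//B3LYP-D3(BJ)/def2-SVP in the gas phase.

Verdicts, item by item, for calibration. On the barrier: the blind forecast of 34.0 kcal/mol for the barrier in free energy (harmonic, 1 atm) above the reactant at its lowest located minimum at ωB97M-V/def2-SVP//B3LYP-D3(BJ)/def2-SVP in the gas phase came out 5.2 kcal/mol too high. On the carbon-carbon contact: the blind forecast of 2.30 Å for C2-C8 at the transition state came out 0.25 Å too short. On the carbon-oxygen bond: the forecast of 2.00 Å for O3-C6 came out 0.06 Å too long, which counts as a hit. On the place of the saddle point along the path: the blind forecast that the transition state would be central does not hold: the transition state is early.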